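The ring of atoms in which the bonds change is assembled from two molecules in this reaction: `C=C/[CH:7]=[N+:6](/C)[CH2-:3].N#CC[CH:8]=[CH2:2]>>C=C[C@H:7]1[N:6](C)[CH2:3][CH2:2][C@@H:8]1CC#N`. At the transition state the reacting atoms form a ring of five atoms, C3, N6 and C7 from the azomethine ylide and C2 and C8 from allyl cyanide, and the shape is endo. The ylide supplies a chain of three atoms. C3 is a methylene end with a formal negative charge, N6 bears the methyl group and a formal positive charge, and C7 is a methine carbon that is double-bonded to N6 and carries a vinyl group. Allyl cyanide supplies a unit of two atoms, the double bond C8-C2: C2 is a terminal methylene, and C8 carries a cyanomethyl group. The two ends of the chain, C3 and C7, are the atoms that meet the alkene, and N6 stays between them. As drawn, C7 pairs with C8 and C3 pairs with C2, so the two substituted carbons end up bonded to each other. Drawn with arrows, three electron pairs shift around the ring, and no atom outside it takes part. The product is a pyrrolidine, a saturated five-membered ring running N6, C3, C2, C8, C7 and back to N6. Both formal charges are gone, and N6 is a neutral tertiary amine nitrogen that still bears its methyl group. C7 keeps the vinyl group and C8 keeps the cyanomethyl group, so these two substituents stand on adjacent ring atoms, and both carbons are stereocentres in the product. The vinyl double bond and the cyano triple bond are drawn unchanged on both sides of the reaction. No structure was relaxed in a solvent: each number there rests on single points at the gas-phase geometries and is set against the gas phase; energies are electronic, at B3LYP-D3(BJ)/def2-SVP, the barrier counted from the complex of the two partners; 0.5 kcal/mol or less counts as about the same. The calculation gives a barrier of 5.2 kcal/mol in the gas phase for this step. The conductor-like model lowers the barrier by 0.2 kcal/mol in acetonitrile and lowers it by 0.1 kcal/mol in toluene: both count as about the same as in the gas phase. SMD leaves the barrier unchanged to the tenth of a kcal/mol in acetonitrile and raises it by 0.2 kcal/mol in toluene: both count as about the same as in the gas phase. Which of the two continuum models is used, the conductor-like one or SMD, moves the barrier by no more than 0.5 kcal/mol for either solvent. The charges are IAO charges. The labelled atoms are C3, N6 and C7 of the ylide chain and C2 and C8 of the alkene; C7-C8 and C3-C2 form between them, and C7-N6 and C8-C2 each drop to a single bond. At the transition state the labelled atoms bear 0.12 e less charge, signs aside, than at the reactant end of the path. In every 100 steps computed alike whose labelled atoms bear over 0.10 e less charge, signs aside, at the transition state, acetonitrile in the conductor-like model lowers the barrier in 31, raises it in 33 and leaves it about the same in 36: this step belongs to the 36 with about the same barrier; in SMD acetonitrile leaves this step's barrier about the same.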